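What can be trusted before any number is brought in? Only the drawing. The reactant `C/[CH:5]=[C:3](C)/[C:6](N)=[CH:8]/N` is an open chain of four reacting carbons, C5, C3, C6 and C8. C5 carries a methyl group and a hydrogen. C3 carries a methyl group. C6 carries an amino group, and C8 at the other end carries an amino group and a hydrogen. In the product `C[CH:5]1[CH:8](N)[C:6](N)=[C:3]1C` the same four carbons make a ring of four atoms.

Which bonds must change? C8-C5 forms and closes the ring. C6-C8 drops to a single bond, C3-C5 drops to a single bond, and C6-C3 rises to a double bond. The reacting atoms at the transition state form a ring of four atoms.

What would one expect from the structures alone? The forecaster reasoned that the closure builds up a small ring at an energetic cost, and it reasoned that the barrier should start from that of an unsubstituted chain of this kind. The forecaster thought that the amino group on C8 would ease the making of the new bond. It reasoned that the amino group on C6 would stabilise the open chain and cancel part of that help. The methyl groups were expected to do nothing to bring the barrier down. The forecaster judged that the product would lie above the reactant, and it concluded that the transition state should therefore look like the product. The forecaster pictured no intermediate, and it expected the new bond and the shift of the double bonds to go along in a single event.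

Before any of this can be tested, two conventions have to be known. On energies, the level is B3LYP-D3(BJ)/def2-SVP in the gas phase and the energies are given in electronic energy, unless something else is named; a barrier is counted from the minimum at the reactant end of the path. On the electronic measures, charges are IAO charges and bond orders are Wiberg bond orders in the IAO basis.

Now the path, starting from the reactant end. How close have the two chain ends come at a first point, and what has it cost? The calculation finds that at 25% of the stretch of the path in which the bonds change the electronic energy at B3LYP-D3(BJ)/def2-SVP in the gas phase is 18.9 kcal/mol above the minimum at the reactant end of the path, with C8-C5 at 2.56 Å (bond order 0.16).

Where does the top of the path lie? According to the calculation, the transition state comes at 60% of the stretch of the path in which the bonds change. What to look at there is the distance between the two ends and the order of the new bond: at 60% of the stretch of the path in which the bonds change the electronic energy at B3LYP-D3(BJ)/def2-SVP in the gas phase is 30.8 kcal/mol above the minimum at the reactant end of the path, with C8-C5 at 2.17 Å (bond order 0.51). On the position: the blind forecast that the transition state would be late does not hold: judged by how far the bond changes have come, the transition state is central.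

How high is the top? The calculation gives a barrier of 30.8 kcal/mol in electronic energy above the minimum at the reactant end of the path at B3LYP-D3(BJ)/def2-SVP in the gas phase. A second functional on the same geometry gives a barrier of 32.8 kcal/mol in electronic energy above the minimum at the reactant end of the path at ωB97M-V/def2-TZVP//B3LYP-D3(BJ)/def2-SVP in the gas phase. On the height: the blind forecast of 36.0 kcal/mol for the barrier in electronic energy above the minimum at the reactant end of the path at B3LYP-D3(BJ)/def2-SVP in the gas phase came out 5.2 kcal/mol too high.

What stands at the far end of the stretch, once the ring is there? The calculation finds that at 100% of the stretch of the path in which the bonds change the electronic energy at B3LYP-D3(BJ)/def2-SVP in the gas phase is 14.9 kcal/mol above the minimum at the reactant end of the path, with C8-C5 at 1.66 Å (bond order 0.89).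

One question is left, whether the four bond changes make up one event or several. On that: the blind forecast that the path would run in one stage holds: along the path the bonds change in one stage.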